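The question is which bonds have to be made and broken in `C/[N+:8]([CH2-:2])=[CH:7]/C.CCC[C:1]#[C:6]C>>CCC[C:1]1=[C:6](C)[C@H:7](C)[N:8](C)[CH2:2]1`, and what barrier this step has. As drawn, from left to right, this step is a 1,3-dipolar cycloaddition of an azomethine ylide to an alkyne. Two bonds have to be made, C7-C6 and C2-C1, and none is drawn to break outright: C7-N8 drops to a single bond, and C6-C1 drops from a triple to a double bond. The ylide `[CH2-:2]/[N+:8](C)=[CH:7]\C` has a positive formal charge on N8, which bears a methyl group, a double bond to C7 and a single bond to C2. C2 is a methylene end with a negative formal charge, and C7 bears one hydrogen and a methyl group. The alkyne `C[C:6]#[C:1]CCC` has a propyl group on C1 and a methyl group on C6. C7-C6 therefore joins the two methyl-bearing carbons, and C2-C1 joins the methylene end to the propyl-bearing carbon. The product `CCC[C:1]1=[C:6](C)[C@H:7](C)[N:8](C)[CH2:2]1` has one new five-membered ring, closed by those two bonds and free of formal charges; C7 is now a stereocentre, and C1 and C6 are the ends of the ring's double bond. Both barriers are electronic energies in the gas phase, counted from the separated molecules, on geometries from B3LYP-D3(BJ)/def2-SVP. This step's barrier reads 2.0 kcal/mol at B3LYP-D3(BJ)/def2-SVP and 4.8 kcal/mol at ωB97M-V/def2-TZVP, a move by +2.8 kcal/mol. In its class 209 steps are computed alike, median move +2.8 kcal/mol; the middle eight tenths reach from +1.9 kcal/mol to +3.7 kcal/mol: this step lies inside that span. The barrier at ωB97M-V/def2-TZVP of a next step computed alike is estimated by its barrier at B3LYP-D3(BJ)/def2-SVP with the class's median added, give or take 0.9 kcal/mol: eight of ten or more of the steps counted came within the allowance. Left as they are, this step's two barriers are 2.8 kcal/mol apart; the class's median added gives a sum of 4.8 kcal/mol, 0.0 kcal/mol away: within the allowance. None of the 209 steps counted is this step.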